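A forecaster looking at this step had the structures, the list of bonds that change, the level and the medium; no number of the calculation was in view. The reaction as drawn is `[H]/N=[CH:2]/[C@@H:9](N)[CH2:5]C>>C/[CH:5]=[CH:9]/N.N=[CH2:2]`. The carbon labels can be read straight off the drawing. H5 sits on C5, C5 is bonded to C9, and C9 is bonded to C2, which carries a nitrogen through a double bond. C9 also bears an amino group, and C5 bears a methyl group. C2-H5 forms, C5-H5 breaks, C9-C2 breaks, and C9-C5 rises to a double bond. Of the two products, `C/[CH:5]=[CH:9]/N` carries the new double bond between C5 and C9, and `[CH2:2]=N` holds C2 with the former H5 on it. The reacting atoms H5, C5, C9 and C2 form a ring of four atoms at the transition state.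

The forecaster reasoned that a four-center shift of hydrogen is unfavorable for the orbitals, and it expected a barrier above those of six-center pericyclic steps. The forecaster thought that the amino group on C9 and the methyl group on C5 would help somewhat by stabilizing the developing double bond. The forecaster argued that the nitrogen on C2 would make that carbon a reasonable acceptor of a hydride. The step would break a carbon-carbon sigma bond and a carbon-hydrogen bond and would form only a carbon-hydrogen bond and a pi bond; it should therefore be endothermic. The transition state should then resemble the products, with the C9-C2 bond largely gone, the new C2-H5 bond fairly well formed and the old C5-H5 bond stretched past the midpoint. The forecaster concluded that the transition state would be late, and it guessed one value for the barrier and one length each for C2-H5 and C5-H5.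

In the calculation the saddle point has a single imaginary frequency of 980i cm-1, and the path has a single stage. What happens to the hydrogen on its way between the two carbons? The optimised structures have C5-H5 measuring 1.11 Å at the reactant end of the path and C5-H5 measuring 1.72 Å at the transition state. The forecast of 1.45 Å for C5-H5 was 0.27 Å too short. The receiving carbon shows C2-H5 measuring 1.11 Å at the product end of the path and C2-H5 measuring 1.20 Å at the transition state. The forecast of 1.40 Å for C2-H5 was 0.20 Å too long. Between C9 and C2 the calculation has C9-C2 measuring 1.52 Å at the reactant end of the path and C9-C2 measuring 1.70 Å at the transition state.

The next question is how far each bond has travelled, and here charges are IAO charges and bond orders are Wiberg bond orders in the IAO basis. The carbon giving up the hydrogen carries -0.23 e on C5 at the reactant end of the path and -0.05 e on C5 at the transition state. The carbon taking it carries 0.04 e on C2 at the reactant end of the path and -0.06 e on C2 at the transition state. The saddle point has a C2-H5 bond order of 0.72, a C5-H5 bond order of 0.20 and a C9-C2 bond order of 0.73. The remaining bond on the list shows a C9-C5 bond order of 1.13. C2-H5 has covered 76% of the way to its product bond order, and C5-H5 has covered 79% of the way to its product bond order. By the same measure, C9-C2 has covered 25% of the way to its product bond order. The forecaster expected this bond to be largely gone, but it is less broken than that. The three forming and breaking bonds have made 60% of their change in bond order on average, and the structure has a synchronicity of 0.71 at the transition state. Along the path C5-H5 changes before C9-C2, and along the path C9-C2 lags behind C2-H5. The motion across the saddle point belongs mainly to the migrating hydrogen: of the stretching of the three forming and breaking bonds in the imaginary mode, C5-H5 makes up 77%. The blind forecast that the transition state would be late holds: this is a late transition state.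

What remains is the height of the climb. Energies are given in electronic energy at B3LYP-D3(BJ)/def2-SVP in the gas phase, unless something else is named, and a barrier is counted from the minimum at the reactant end of the path. The step as a whole comes with a reaction energy in electronic energy between the minima at the two ends of the path at B3LYP-D3(BJ)/def2-SVP in the gas phase that comes to 18.0 kcal/mol. A further evaluation on the same structures yields a barrier in electronic energy above the minimum at the reactant end of the path at M06-2X/def2-TZVP//B3LYP-D3(BJ)/def2-SVP in the gas phase that comes to 85.8 kcal/mol. Another yields a barrier in electronic energy above the minimum at the reactant end of the path at ωB97M-V/def2-TZVP//B3LYP-D3(BJ)/def2-SVP in the gas phase that comes to 86.7 kcal/mol. The level of the geometries themselves gives a barrier in electronic energy above the minimum at the reactant end of the path at B3LYP-D3(BJ)/def2-SVP in the gas phase that comes to 81.8 kcal/mol. The blind forecast of 68.0 kcal/mol for the barrier in electronic energy above the minimum at the reactant end of the path at B3LYP-D3(BJ)/def2-SVP in the gas phase was 13.8 kcal/mol too low.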